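Question: for the step `CO/C=C/[CH:8]=[CH:9]\[CH:5]=[C:2](\OC)[CH3:3]>>CO/C=C/[CH2:8]/[CH:9]=[CH:5]\[C:2](OC)=[CH2:3]`, which bonds change, how high is the barrier and how do the bonds move along the path?

H3 sits on the methyl carbon C3. C3 is joined to C2, and C2 bears a methoxy group. From C2 the chain runs through C5 and C9 to C8, so C3, C2, C5, C9 and C8 form a chain of five carbons with H3 at one end of it. Beyond C8 stands an alkene unit whose distal carbon bears the second methoxy group. In the drawn product C3 is a methylene end and C8 is a saturated carbon that carries the former H3.

The drawings fix the changes. H3-C3 breaks and H3-C8 forms. C3-C2 rises to a double bond, and C5-C9 rises to a double bond. C2-C5 drops to a single bond, and C9-C8 drops to a single bond.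

As drawn, from left to right, this step is a [1,5]-sigmatropic hydrogen shift.

The forecaster pictured H3 bridging C3 and C8 in one cyclic transition state. The double bonds would shift along the chain at that moment. The forecaster reasoned that the hydrogen must travel far, and that this should set the height of the barrier. The methoxy group on C2 should trim that barrier a little. From the structures one would expect a path in a single stage, with H3-C3 and H3-C8 changing in concert. The hydrogen should stand near the midpoint between C3 and C8, at a central transition state.

The level is B3LYP-D3(BJ)/def2-SVP in the gas phase and the energies are given in electronic energy, unless something else is named; a barrier is counted from the minimum at the reactant end of the path. By bond order is meant the Wiberg bond order in the IAO basis.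

Where does the transition state lie? The transition state comes at 49% of the stretch of the path in which the bonds change. The atom to watch there is H3, and at 49% of the stretch of the path in which the bonds change the electronic energy at B3LYP-D3(BJ)/def2-SVP in the gas phase is 43.4 kcal/mol above the minimum at the reactant end of the path, with H3-C8 at 1.40 Å (bond order 0.47), H3-C3 at 1.48 Å (0.43). On its position, the blind forecast that the transition state would be central holds: the two forming and breaking bonds have made 53% of their change in bond order at the transition state, on average: by that measure (under 40% early, over 60% late) it is central; where it lies on the way, in per cent of the stretch, is another measure.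

How high is this saddle point? The climb comes out as a barrier of 46.3 kcal/mol in electronic energy above the minimum at the reactant end of the path at ωB97M-V/def2-TZVP//B3LYP-D3(BJ)/def2-SVP in the gas phase. Next to it stands a barrier of 43.4 kcal/mol in electronic energy above the minimum at the reactant end of the path at B3LYP-D3(BJ)/def2-SVP in the gas phase. The blind forecast of 32.0 kcal/mol for the barrier in electronic energy above the minimum at the reactant end of the path at B3LYP-D3(BJ)/def2-SVP in the gas phase was 11.4 kcal/mol too low.

Do the two bonds to H3 change together or one after the other? The blind forecast that the two bonds would change together along the path holds: along the path H3-C3 and H3-C8 change together. In figures, H3-C3 is half changed at 47% of the stretch of the path in which the bonds change, and H3-C8 is half changed at 49% of that stretch. At the transition state, H3-C3 and H3-C8 are about equally far along. As to the shape of the path, the blind forecast that the path would run in one stage holds: along the path the bonds change in one stage.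

Then the atom to watch is C8, and at 98% of the stretch of the path in which the bonds change the electronic energy at B3LYP-D3(BJ)/def2-SVP in the gas phase is 26.8 kcal/mol above the minimum at the reactant end of the path, with H3-C8 at 1.11 Å (bond order 0.87), H3-C3 at 2.08 Å (0.05).

At 98% of that stretch the path is not yet at its end: the energy there lies 12.9 kcal/mol above the minimum at the product end of the path. The calculation gives a 13.9 kcal/mol reaction energy in electronic energy between the minima at the two ends of the path at B3LYP-D3(BJ)/def2-SVP in the gas phase.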